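The forecaster's first thought on seeing `C=NC(=O)CC(N)=O` next to `C=NC1(N)CC(=O)O1` would be that nitrogen and oxygen swap their acyl partners. Let us put the labelled reaction on the board, `C=[N:1][C:2](=O)C[C:8](N)=[O:4]>>C=[N:1][C:8]1(N)C[C:2](=O)[O:4]1`, and go through what the drawing alone tells us. N1 sits on the acyl carbon C2 and carries a methylene group through a double bond. One methylene link further along the chain we find C8, which carries an amino group and the oxygen O4. In the product N1 has moved to C8, O4 is bonded to C2, and a four-membered lactone ring is drawn. Reading the bonds off: C8-N1 forms, C2-O4 forms, C2-N1 breaks, and C8-O4 drops to a single bond.

Now the forecast. The forecaster pictured O4 attacking C2 while N1 is displaced from C2 and adds to C8. It reasoned that all these changes are coupled, with N1 bridging the two carbons while O4 closes the ring. The forecaster argued that everything about this arrangement should make the barrier high. In the forecaster's view, the small ring in the product and the loss of the amide conjugation would both cost energy, and the tetrahedral C8 with its four substituents would cost more. The forecaster thought that the amino group on C8 and the imine carbon on N1 would help somewhat, but it judged that neither could compensate. From a costly product the forecaster inferred that the transition state should be late. It expected the old bond from N1 to C2 to be substantially stretched there, and it expected the new bond from N1 to C8 to be somewhat shorter than the breaking one.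

We turn to the optimised saddle point, and we start where N1 arrives. The reacting atoms form a ring of four atoms, and across it we find a C8-N1 distance of 1.53 Å at the transition state. On this new bond, the forecast of 1.75 Å for C8-N1 came out 0.22 Å too long. For reference, the finished lactone has a C8-N1 distance of 1.43 Å at the product end of the path.

Next we look at the bond that N1 gives up. The starting chain shows a C2-N1 distance of 1.43 Å at the reactant end of the path, and at the top of the path the calculation gives a C2-N1 distance of 1.87 Å at the transition state. The forecast of 1.95 Å for C2-N1 came out 0.08 Å too long, which counts as a hit.

That leaves the ring closure through oxygen, where the structure has a C2-O4 distance of 2.06 Å, to be set beside a C2-O4 distance of 1.36 Å at the product end of the path.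

How far has each bond come in electronic terms? A word on definitions before we answer: bond orders are Wiberg bond orders in the IAO basis and charges are IAO charges, at B3LYP-D3(BJ)/def2-SVP. With that settled, C8-N1 has covered 78% of the way to its product bond order at the transition state, and C2-N1 has covered 56% of the way to its product bond order. For the oxygen closure, C2-O4 has covered 28% of the way to its product bond order. In the sequence of events, along the path C8-N1 changes before C2-O4, and along the path C2-O4 lags behind C2-N1. The vibration that carries the molecule over the top is a single imaginary frequency of 326i cm-1, and within it C2-O4 makes up 56% of the stretching of the three forming and breaking bonds in the imaginary mode. Averaging over the bonds, the three forming and breaking bonds have made 54% of their change in bond order on average at the transition state. Regarding the place of the saddle point on the path, the blind forecast that the transition state would be late does not hold: this is a central transition state.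

What do the charges say about O4 and N1? We compare O4 with a charge of -0.48 e at the reactant end of the path with O4 with a charge of -0.61 e at the transition state. For nitrogen the pair is N1 with a charge of -0.29 e at the reactant end of the path and N1 with a charge of -0.17 e at the transition state.

Only now do we ask about energies, and we fix the convention once: the level is ωB97M-V/def2-TZVP//B3LYP-D3(BJ)/def2-SVP in the gas phase and the energies are given in electronic energy, unless something else is named; a barrier is counted from the minimum at the reactant end of the path. From chain to lactone the calculation finds a reaction energy of 16.3 kcal/mol in electronic energy between the minima at the two ends of the path at ωB97M-V/def2-TZVP//B3LYP-D3(BJ)/def2-SVP in the gas phase. How high is the climb over the four-atom ring? The computed answer is a barrier of 72.8 kcal/mol in electronic energy above the minimum at the reactant end of the path at ωB97M-V/def2-TZVP//B3LYP-D3(BJ)/def2-SVP in the gas phase. Set against this number, the blind forecast of 48.0 kcal/mol for the barrier in electronic energy above the minimum at the reactant end of the path at ωB97M-V/def2-TZVP//B3LYP-D3(BJ)/def2-SVP in the gas phase came out 24.8 kcal/mol too low.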